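At the reactant end two separate molecules lie side by side. One is `C[CH:9]=[N+:3]=[N-:8]`, a chain in which the methyl-bearing carbon C9 is joined to the central nitrogen N3, and N3 to the terminal nitrogen N8. The other is `CC(=O)C1=CC(=O)[CH:2]=[CH:6]C1=O`, a six-membered ring with two ring carbonyl groups, an acetyl group on one ring double bond, and the two unsubstituted carbons C2 and C6 on the other ring double bond.

What has to happen to reach `CC(=O)C1=CC(=O)[C@@H:2]2[C@@H:9](C)[N:3]=[N:8][C@@H:6]2C1=O`? C9-C2 forms and N8-C6 forms. C9-N3 drops to a single bond, and so does C2-C6. As drawn, N3 and N8 carry formal charges at the start and none at the end. The atoms C9, N3, N8, C6 and C2 make up the new five-membered ring of the product, which shares the C2-C6 edge with the six-membered ring.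

That leaves several things open. Is there a resting point on the way? Where on the path does the top lie, and how high is it? How far has each of the two new bonds come at the points where one can look?

Some conventions are needed for any answer. For the energies, what follows is electronic energy at B3LYP-D3(BJ)/def2-SVP in the gas phase wherever nothing else is named, with each barrier counted from the complex of the two partners. For the electronic bookkeeping, the charges are IAO charges and the bond orders are of Wiberg's kind, in the IAO basis.

The matter of a resting point comes up at once, and in the calculation the path has a single stage.

Now the walk along the path can start. The things to watch at each stop are the two gaps between the molecules, one at the carbon end of the three-atom chain and one at its terminal nitrogen end, and the energy that goes with them. On the way up, at 23% of the stretch of the path in which the bonds change the electronic energy at B3LYP-D3(BJ)/def2-SVP in the gas phase is 9.6 kcal/mol above the complex of the two partners, with C9-C2 at 2.46 Å (bond order 0.14), N8-C6 at 2.53 Å (0.11).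

Where is the top? According to the computed path, the transition state comes at 45% of the stretch of the path in which the bonds change. As for its character, judged by how far the bond changes have come, the transition state is early.

How high is it? The optimised saddle point stands for a 13.6 kcal/mol barrier in electronic energy above the complex of the two partners at B3LYP-D3(BJ)/def2-SVP in the gas phase. A single-point energy on the same geometry yields a 12.7 kcal/mol barrier in electronic energy above the complex of the two partners at ωB97M-V/def2-TZVP//B3LYP-D3(BJ)/def2-SVP in the gas phase.

How does each new bond fare around the top? For the carbon-carbon contact, C9-C2 is half changed at 50% of the stretch of the path in which the bonds change. For the nitrogen-carbon contact, N8-C6 is half changed at 63% of that stretch.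

What remains is the product side of the path. The same two distances are the ones to look at, now together with the question of how much energy is still held above the starting complex. Beyond the top, at 74% of the stretch of the path in which the bonds change the electronic energy at B3LYP-D3(BJ)/def2-SVP in the gas phase is 1.3 kcal/mol above the complex of the two partners, with C9-C2 at 1.73 Å (bond order 0.81), N8-C6 at 2.04 Å (0.58).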